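`C/[CH:7]=[CH:6]\[O:5][B:1](C)C.C[CH:2]=[O:9]`

The ring in which the bonds change has six atoms, B1, O5, C6, C7, C2 and O9, and the step is drawn as `C/[CH:7]=[CH:6]\[O:5][B:1](C)C.C[CH:2]=[O:9]>>C[C@H:7]([CH:6]=[O:5])[C@@H:2](C)[O:9][B:1](C)C`. On the reactant side stand two molecules, the enolate `C/[CH:7]=[CH:6]\[O:5][B:1](C)C` and the aldehyde `C[CH:2]=[O:9]`; on the product side stands one, `C[B:1](C)[O:9][C@H:2](C)[C@H:7](C)[CH:6]=[O:5]`. As drawn, from left to right, this step is an aldol addition of a boron enolate to an aldehyde over a ring of six in which boron passes from the enolate's oxygen to the aldehyde's. In the enolate, C7 and C6 share a double bond, and O5 on C6 carries the boron atom B1; the methyl group on C7 and the oxygen O5 are drawn cis across that double bond. In the aldehyde, C2 and O9 share a double bond. Two bonds are new on the product side: C7-C2, which joins the enolate's end carbon to the aldehyde's carbonyl carbon, and B1-O9, which ties boron to the aldehyde's oxygen. One bond is gone: O5-B1. C7-C6 drops to a single bond, O9-C2 drops to a single bond, and C6-O5 rises to a double bond, so C6 and O5 make up the aldehyde group of the product. Methyl groups sit at C7 and C2, and B1 bears two of them. C7 and C2 are stereocentres in the product, each with the configuration written in its structure. Both reaction energies are taken between the separate, relaxed molecules of the two sides, the reactant side's energy being taken off the product side's; energies, geometries and harmonic frequencies alike come from B3LYP-D3(BJ)/def2-SVP, gas phase; the class is one in which two molecules become one. The electronic reaction energy of this step, -25.4 kcal/mol, becomes -21.9 kcal/mol with zero-point energy: the correction amounts to +3.5 kcal/mol. The correction is a change in zero-point energy, the energy that every vibration keeps even at absolute zero: one molecule made from two has more vibrations than the two had together. Over all 22,029 computed steps in which two molecules become one, whatever their class, none larger than 28 non-hydrogen atoms, the correction has a median of +4.5 kcal/mol, and four in five lie between +3.4 kcal/mol and +5.6 kcal/mol; for a step whose class is not counted, that gives: electronic reaction energy plus 4.5 kcal/mol, margin 1.1 kcal/mol. That margin comes from the classes counted, most of them cycloadditions, and holds less often outside them. For the 54 steps counted in this class alone the correction has a median of +4.2 kcal/mol and spans +3.5 kcal/mol to +4.8 kcal/mol in four cases of five; this step's own correction lies at the lower end of that range. To estimate the reaction energy with zero-point energy of a further step of this class, add 4.2 kcal/mol to its electronic reaction energy and allow 0.7 kcal/mol, as far as that range reaches from the median; what the margin covers is the correction's spread, not the error of a reaction energy. For this step the coarser estimate is -20.9 kcal/mol, the computed value -21.9 kcal/mol: 1.0 kcal/mol away, inside the coarser rule's margin of 1.1 kcal/mol. Worked with the class's median, -25.4 kcal/mol plus 4.2 kcal/mol comes to -21.2 kcal/mol, 0.7 kcal/mol from the computed -21.9 kcal/mol, inside the class's margin of 0.7 kcal/mol; of the two the class's rule lands nearer.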